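The case is `FC(F)(F)OC[C:3]#[CH:8].C[B:4](Cl)[Cl:7]>>C[B:4](Cl)/[C:3](COC(F)(F)F)=[CH:8]\[Cl:7]`. C3 bears a methylene group, and that carbon leads through an oxygen to a trifluoromethyl group. C8 is the terminal carbon of the alkyne and bears one hydrogen. B4 bears a methyl group and two chlorines, of which Cl7 is the one that moves. In the product, B4 stands on C3 and keeps its methyl group and its other chlorine, while Cl7 stands on C8. C3-B4 forms and C8-Cl7 forms, while B4-Cl7 breaks. C3-C8 is drawn as a triple bond on the left and as a double bond on the right.

As drawn, from left to right, this step is a haloboration of an alkyne, boron and the halogen adding to one side over four centres.

Two questions are open. How high does the saddle point of this step lie, and how far does that figure differ with the level at which the energy is taken? And what does the reaction energy come to on each of those levels?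

The saddle point and the minima on both sides were optimised at B3LYP-D3(BJ)/def2-SVP, and each further level is a single point on those geometries. The discussion concerns this one saddle point alone. For the energies, the level is B3LYP-D3(BJ)/def2-SVP in the gas phase, the energies are given in electronic energy and a barrier is counted from the separated molecules, unless something else is named.

On the geometry's own level, the calculation arrives at a barrier that comes to 14.0 kcal/mol above the separated molecules, in electronic energy at B3LYP-D3(BJ)/def2-SVP in the gas phase. A single point that keeps the functional and exchanges the basis set yields a barrier that comes to 18.0 kcal/mol above the separated molecules, in electronic energy at B3LYP-D3(BJ)/def2-TZVP//B3LYP-D3(BJ)/def2-SVP in the gas phase. A single point that keeps the basis set and exchanges the functional yields a barrier that comes to 16.1 kcal/mol above the separated molecules, in electronic energy at ωB97X-D/def2-SVP//B3LYP-D3(BJ)/def2-SVP in the gas phase.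

Now the reaction energies, in the same order of levels. The step starts from a reaction energy of -21.4 kcal/mol between the separate, relaxed molecules of the two sides, in electronic energy at B3LYP-D3(BJ)/def2-SVP in the gas phase. On the same geometries, with the basis set exchanged, the step has a reaction energy of -18.0 kcal/mol between the separate, relaxed molecules of the two sides, in electronic energy at B3LYP-D3(BJ)/def2-TZVP//B3LYP-D3(BJ)/def2-SVP in the gas phase. On the same geometries, with the functional exchanged, the step has a reaction energy of -21.2 kcal/mol between the separate, relaxed molecules of the two sides, in electronic energy at ωB97X-D/def2-SVP//B3LYP-D3(BJ)/def2-SVP in the gas phase.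

What separates each single-point barrier from the barrier on the geometry's own level? For the exchanged basis set, in electronic energy in the gas phase, the change from B3LYP-D3(BJ)/def2-SVP to B3LYP-D3(BJ)/def2-TZVP//B3LYP-D3(BJ)/def2-SVP raises the barrier, counted from the separated molecules, by 4.0 kcal/mol. For the exchanged functional, in electronic energy in the gas phase, the change from B3LYP-D3(BJ)/def2-SVP to ωB97X-D/def2-SVP//B3LYP-D3(BJ)/def2-SVP raises the barrier, counted from the separated molecules, by 2.1 kcal/mol.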